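The forecaster saw the structures and the bonds that change. It also saw the level and the medium. It saw no number of the calculation. I start from the same place, the reaction as drawn: `C[CH2:8][CH2:2][N:3](N)[CH:6]=[CH2:9]>>C[CH:8]=[CH2:2].N/[N:3]=[CH:6]/[CH3:9]`.

I read the reactant along its chain. C8 carries H8 and a methyl group, and it is joined to C2. C2 is joined to N3. N3 also carries an amino group and the vinyl group made of C6 and C9.

Now the changes. H8 must move from C8 to C9. C9-H8 forms, H8-C8 breaks, and N3-C2 breaks. C8-C2 rises to a double bond, and so does C6-N3. C9-C6 drops to a single bond. The reacting atoms form a ring of six atoms: H8, C8, C2, N3, C6 and C9.

The forecaster reasoned that this would be a retro-ene fragmentation. It thought that the nitrogen lone pair would collapse into the new double bond to C6. It reasoned that the amino group on N3 would ease the cleavage of N3-C2. It thought that the methyl group on C8 would slightly weaken H8-C8. It still expected a thermally demanding step, because a strong nitrogen-carbon bond and a carbon-hydrogen bond would both have to break. It inferred a figure for the barrier from these points.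

For the geometry it expected a roughly symmetric transfer of H8. It pictured H8 between the two carbons. It concluded that the transition state would be central.

I turn to the path itself. The path has a single stage.

Next I need a height. The level is M06-2X/def2-TZVP//B3LYP-D3(BJ)/def2-SVP in the gas phase and the energies are given in electronic energy, unless something else is named; a barrier is counted from the minimum at the reactant end of the path. The calculation gives a barrier in electronic energy above the minimum at the reactant end of the path at M06-2X/def2-TZVP//B3LYP-D3(BJ)/def2-SVP in the gas phase that comes to 54.5 kcal/mol. The blind forecast of 42.0 kcal/mol for the barrier in electronic energy above the minimum at the reactant end of the path at M06-2X/def2-TZVP//B3LYP-D3(BJ)/def2-SVP in the gas phase came out 12.5 kcal/mol too low. Across the whole step I note a reaction energy of 7.7 kcal/mol in electronic energy between the minima at the two ends of the path at M06-2X/def2-TZVP//B3LYP-D3(BJ)/def2-SVP in the gas phase.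

Now the hydrogen in transit. On the receiving side, the finished bond has a C9-H8 distance of 1.10 Å at the product end of the path. The saddle point has a C9-H8 distance of 1.46 Å at the transition state. The forecast of 1.38 Å for C9-H8 came out 0.08 Å too short, which counts as a hit.

On to the bond that H8 leaves. The reactant has an H8-C8 distance of 1.10 Å at the reactant end of the path. The optimised saddle point has an H8-C8 distance of 1.32 Å at the transition state. The forecast of 1.40 Å for H8-C8 came out 0.08 Å too long, which counts as a hit. Setting the two side by side, C9-H8 at the transition state, 1.46 Å, is longer than H8-C8, 1.32 Å.

Now N3-C2, the one bond between heavy atoms that breaks. I begin with an N3-C2 distance of 1.45 Å at the reactant end of the path. The saddle point has an N3-C2 distance of 2.09 Å at the transition state.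

Distances alone do not settle how far each bond has come. I want bond orders. Bond orders are Wiberg bond orders in the IAO basis and charges are IAO charges, at B3LYP-D3(BJ)/def2-SVP. The two breaking bonds show a bond order of 0.51 for H8-C8 at the transition state and a bond order of 0.42 for N3-C2. Put directly, the bond order of N3-C2 at the transition state, 0.42, is smaller than that of H8-C8, 0.51. The forming bond shows a bond order of 0.39 for C9-H8 at the transition state. The three bonds of the heavy-atom frame show a bond order of 1.37 for C8-C2, a bond order of 1.49 for C6-N3 and a bond order of 1.38 for C9-C6.

I check the charges in pairs. For the migrating atom I set H8 with a charge of 0.12 e at the reactant end of the path beside H8 with a charge of 0.16 e at the transition state. For the nitrogen I set N3 with a charge of -0.09 e at the reactant end of the path beside N3 with a charge of -0.17 e at the transition state. For its carbon partner I set C2 with a charge of -0.13 e at the reactant end of the path beside C2 with a charge of -0.20 e at the transition state.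

How far has each bond come? C9-H8 has covered 41% of the way to its product bond order, and H8-C8 has covered 47% of the way to its product bond order. Then the heavy-atom bond: N3-C2 has covered 57% of the way to its product bond order. The three forming and breaking bonds have made 49% of their change in bond order on average. The blind forecast that the transition state would be central holds: this is a central transition state.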